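Look at what sits on the reacting carbons. In the five-membered ring of `CO[C:2]1=[CH:9]C[CH:3]=[CH:1]1` the methoxy group stands on C2, an inner carbon of the diene, and C9 next to it is one diene end; C3 is the other end. In `N#C/[CH:8]=[CH:4]/Cl` the cyano group sits on C8 and the chlorine on C4. Two new bonds, C9-C8 and C3-C4, close the bicyclic product `CO[C:2]1=[CH:1][C@H:3]2C[C@@H:9]1[C@@H:8](C#N)[C@@H:4]2Cl`. Inside the old diene, C9-C2 and C1-C3 each drop to a single bond, C2-C1 rises to a double bond, and C8-C4 drops to a single bond. The six reacting atoms form a ring at the transition state, which is endo.

The forecaster reasoned that the methoxy group pushes electron density into the diene and that the cyano group makes the alkene a good acceptor. It reasoned that such a matched pair should react over a lowered barrier. The forecaster thought that the ring already keeps the diene in the needed shape, so that no cost would arise there. For the reaction energy, it reasoned that trading two pi bonds for two sigma bonds should release much energy, and it expected the neighbouring chlorine and cyano groups to take a bit of that back.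

Before any energy, the convention: the level is ωB97M-V/def2-TZVP//B3LYP-D3(BJ)/def2-SVP in the gas phase and the energies are given in electronic energy, unless something else is named; a barrier is counted from the separated molecules. For the climb the calculation finds a barrier of 15.4 kcal/mol in electronic energy above the separated molecules at ωB97M-V/def2-TZVP//B3LYP-D3(BJ)/def2-SVP in the gas phase. The blind forecast of 14.0 kcal/mol for the barrier in electronic energy above the separated molecules at ωB97M-V/def2-TZVP//B3LYP-D3(BJ)/def2-SVP in the gas phase lies 1.4 kcal/mol under the calculated value and counts as a hit. On the product side: the blind forecast of -29.0 kcal/mol for the reaction energy in electronic energy between the separate, relaxed molecules of the two sides at ωB97M-V/def2-TZVP//B3LYP-D3(BJ)/def2-SVP in the gas phase lies 6.1 kcal/mol over the calculated value.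

Now the same saddle point in other kinds of energy. As a first correction, going from electronic energy to electronic energy with zero-point energy at B3LYP-D3(BJ)/def2-SVP in the gas phase raises the barrier, counted from the separated molecules, by 1.9 kcal/mol. Next, going from electronic energy to enthalpy at B3LYP-D3(BJ)/def2-SVP in the gas phase raises the barrier, counted from the separated molecules, by 1.1 kcal/mol. With the thermal terms added, going from electronic energy to free energy (low modes after Grimme, 1 atm) at B3LYP-D3(BJ)/def2-SVP in the gas phase raises the barrier, counted from the separated molecules, by 15.6 kcal/mol. The standard state names the fixed concentration or pressure at which each species is counted, and for dissolved species the usual choice is one mole per litre. With that choice the computed result is a barrier of 29.1 kcal/mol in free energy (low modes after Grimme, 1 M) above the separated molecules at ωB97M-V/def2-TZVP//B3LYP-D3(BJ)/def2-SVP in the gas phase.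

The other question is where the count starts. The two partners can first form a complex, and from it the same saddle point has a barrier of 21.3 kcal/mol in electronic energy above the complex of the two partners at ωB97M-V/def2-TZVP//B3LYP-D3(BJ)/def2-SVP in the gas phase.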